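Question: for the step `CCOc1cccc([C:3]#[N+:5][S-:9])c1.Cl[C:8]#[CH:2]>>CCOc1cccc(-[c:3]2[n:5][s:9][c:8](Cl)[cH:2]2)c1`, how high is the barrier, and how far does that number differ from level to level at the same saddle point?

Answer: Two bonds have to be made, C3-C2 and S9-C8, and none is drawn as breaking. In the left-hand molecule, C3 carries the ethoxy-substituted benzene ring and is triply bonded to N5, which bears the positive formal charge. N5 is also bonded to S9, which bears the negative one. In the other reactant, C2 carries the hydrogen and C8 the chlorine. So C3 joins the hydrogen-bearing carbon, S9 joins the chlorine-bearing carbon, and the five atoms C3, N5, S9, C8 and C2 close into a ring. The drawn product carries no formal charges, and C3-N5 and C2-C8, triple on the left, stand as ring bonds on the right. The step drawn here, read from left to right, is a 1,3-dipolar cycloaddition of a nitrile sulfide to an alkyne.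

The saddle point of this step and the minima on both sides were optimised at B3LYP-D3(BJ)/def2-SVP, and each other level enters as a single point on those geometries. Three questions are open. How high is the barrier at the level of the geometry? What does each of the other two levels give for it? And what does the reaction energy come to at each of the three?

Unless something else is named, an energy here is an electronic energy at B3LYP-D3(BJ)/def2-SVP in the gas phase, and a barrier is counted from the separated molecules. The calculation gives the step a barrier of 9.3 kcal/mol in electronic energy above the separated molecules at B3LYP-D3(BJ)/def2-SVP in the gas phase. From the two reactants to the ring, it finds a -83.6 kcal/mol reaction energy in electronic energy between the separate, relaxed molecules of the two sides at B3LYP-D3(BJ)/def2-SVP in the gas phase.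

Next, a single point on those same structures yields a barrier of 13.3 kcal/mol in electronic energy above the separated molecules at M06-2X/6-31G(d)//B3LYP-D3(BJ)/def2-SVP in the gas phase. Going from B3LYP-D3(BJ)/def2-SVP to M06-2X/6-31G(d)//B3LYP-D3(BJ)/def2-SVP, in electronic energy in the gas phase, raises the barrier, counted from the separated molecules, by 4.0 kcal/mol. For the two sides of the step, the entry is a -86.3 kcal/mol reaction energy in electronic energy between the separate, relaxed molecules of the two sides at M06-2X/6-31G(d)//B3LYP-D3(BJ)/def2-SVP in the gas phase.

A further single point on those structures yields a barrier of 13.4 kcal/mol in electronic energy above the separated molecules at ωB97M-V/def2-TZVP//B3LYP-D3(BJ)/def2-SVP in the gas phase. The two sides of the step stand at a -90.0 kcal/mol reaction energy in electronic energy between the separate, relaxed molecules of the two sides at ωB97M-V/def2-TZVP//B3LYP-D3(BJ)/def2-SVP in the gas phase. Going from B3LYP-D3(BJ)/def2-SVP to ωB97M-V/def2-TZVP//B3LYP-D3(BJ)/def2-SVP, in electronic energy in the gas phase, raises the barrier, counted from the separated molecules, by 4.1 kcal/mol.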